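In `N/[C:1](O)=[CH:6]\C[CH:10]=O>>N[C@@H:1](O)[C@H:6]1C[C:10]1=O` four atoms take part in the bond changes. C1 is an alkene carbon that bears an amino group and a hydroxyl group. C6 is the other alkene carbon; it bears one hydrogen and a methylene group. C10 is the carbon of the aldehyde group on the other side of that methylene group, and H10 is the hydrogen on C10. The reactant `N/[C:1](O)=[CH:6]\C[CH:10]=O` is an open chain of four carbons, with the substituted alkene at one end and the aldehyde at the other. Seven bonds to hydrogen are counted in it: two on nitrogen, one on oxygen, one on C6, two on the methylene group and one on C10. Two bonds form and one breaks. C1-H10 forms, C10-C6 forms, and C10-H10 breaks. C1-C6 drops to a single bond. H10 leaves the aldehyde carbon and ends on the carbon that bears nitrogen and oxygen. The product is `N[C@@H:1](O)[C@H:6]1C[C:10]1=O`. Its new feature is a three-membered ring of carbons, one of which is a ketone carbonyl carbon; the alkene and the aldehyde of the start are gone. Outside the ring stands a saturated carbon with the amino group, the hydroxyl group and the shifted hydrogen. At the transition state the reacting atoms C1, C6, C10 and H10 form a ring of four atoms.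

In `C=[C:3](C[C:8](C)=[C:9](N)N)[CH:5]=O>>C=[C:3]1C[C:8]1(C)[C:9](N)(N)[CH:5]=O` the four named atoms are all carbons. C3 is an alkene carbon joined by a double bond to a terminal methylene group; it also bears an aldehyde group and a saturated methylene group. C5 is the aldehyde carbon on C3. C8 lies on the other side of the saturated methylene group; it bears a methyl group and is joined by a double bond to C9. C9 bears two amino groups. The reactant `C=[C:3](C[C:8](C)=[C:9](N)N)[CH:5]=O` holds two alkenes and one aldehyde. Twelve bonds to hydrogen are counted in it: two on the terminal methylene group, one on C5, two on the saturated methylene group, three on the methyl group and four on the two nitrogens. Here too two bonds form and one breaks. C9-C5 forms, C8-C3 forms, and C3-C5 breaks. C9-C8 drops to a single bond. The whole aldehyde group moves from C3 to C9 and keeps its own hydrogen on C5. The product is `C=[C:3]1C[C:8]1(C)[C:9](N)(N)[CH:5]=O`. It also holds a three-membered ring of carbons; one ring carbon keeps the double bond to the terminal methylene group, and another bears the methyl group and a saturated carbon with two amino groups and the aldehyde. At the transition state the reacting atoms C3, C5, C9 and C8 form a ring of four atoms.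

The drawings show what the two reactions share. Each starts from an open chain in which one methylene group separates an alkene with nitrogen on its outer carbon from the carbon that gives up a group. In each that carbon bonds to the inner alkene carbon, and the group that it gives up lands on the outer alkene carbon. They part in what migrates: a hydrogen in the first reaction, an aldehyde group in the second. They part also in the substituents of the outer alkene carbon, in the methyl group, in the carbonyl or methylene group on the ring, and in the aldehyde, which is used up in the first reaction and kept in the second. Read off the lists of changing bonds, one or more of the bonds that form or break in the first reaction end at a hydrogen atom, in the second reaction none does; both start from one molecule and end as one.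

All barriers here stand at ωB97M-V/def2-TZVP on geometries from B3LYP-D3(BJ)/def2-SVP in the gas phase; each barrier is counted from the minimum at the reactant end of the path. A frequency calculation at B3LYP-D3(BJ)/def2-SVP gives the zero-point and thermal terms; the temperature is 298.15 K. The barrier of the first reaction, kind by kind, in kcal/mol: 69.7 (electronic energy), 67.1 (with zero-point energy), 66.2 (enthalpy), 68.7 (free energy, harmonic, 1 atm), 68.1 (free energy, low modes after Grimme, 1 M). From electronic energy to free energy, the second reaction's barrier in kcal/mol reads 69.4 (electronic energy), 67.7 (zero-point energy added), 66.9 (enthalpy), 69.4 (free energy, harmonic, 1 atm), 69.0 (free energy, low modes after Grimme, 1 M). Moving the standard state from 1 atm to 1 M leaves both free-energy barriers as they are: in each reaction one species goes in and one saddle point comes out. The low modes' treatment after Grimme moves the first reaction's barrier by -0.6 and the second's by -0.4 kcal/mol in the last step, apart from the standard state.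

With a hydrogen shift on one side and a formyl shift on the other, adding zero-point energy moves the first reaction's barrier by -2.6 and the second reaction's by -1.7 kcal/mol: the first reaction's step is the lower by 0.9 kcal/mol. For the bonds to hydrogen counted off the drawings, above 2,500 cm-1 the first reaction has seven modes in the reactant and six at the saddle point, the second twelve and twelve; in both the first count equals the number of bonds to hydrogen atoms. Of the breaking bonds, C10-H10 alone ends at a hydrogen, and of the two zero-point steps the modes above 2,500 cm-1 give -3.9 in the first reaction and -0.2 kcal/mol in the second, 3.7 kcal/mol apart, the lower in the first reaction; all other modes together give +1.3 in the first and -1.5 kcal/mol in the second. When a hydrogen shift is placed beside a formyl shift, the zero-point step is the lower where a hydrogen is among the atoms whose bonds form or break, as in 79 of 100 pairs of this kind. The modes above 2,500 cm-1 are the stretches of the bonds to hydrogen; in the first reaction the one such bond that breaks has no stretch of that kind at the saddle point: it has become the motion over the barrier, which carries no zero-point energy: so the first reaction's barrier with zero-point energy falls. Carbon-to-carbon hydrogen shifts within one molecule make up the group of comparison, and the first reaction's zero-point step, -2.6 kcal/mol, lies above the last tenth of the 830 reactions from one molecule, where a hydrogen goes from carbon to carbon: median -3.7, first and last tenth -5.2 and -2.7 kcal/mol. The formyl shift has carbon at every corner of its ring of four reacting atoms, and among the 2,894 reactions from one molecule with no hydrogen among the atoms whose bonds form or break, whose changing bonds close a ring of four, the zero-point step has a median of -1.9 and its first and last tenth at -3.3 and -0.8 kcal/mol: the second reaction's, -1.7 kcal/mol, lies between these two tenths. Hydrogen shift and formyl shift placed side by side once again, in electronic energy and in free energy (low modes after Grimme, 1 M) alike the two barriers lie within 1.0 kcal/mol of each other.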